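`COC[C:2](=[O:8])[N:1](C)[Si:4](C)(C)C`

A methyl group and a trimethylsilyl group sit on the nitrogen N1, and a methoxymethyl group sits on the carbonyl carbon C2, in the step `COC[C:2](=[O:8])[N:1](C)[Si:4](C)(C)C>>COC/[C:2]([O:8][Si:4](C)(C)C)=[N:1]\C`. The step drawn here, read from left to right, is a 1,3-shift of a silyl group from nitrogen to oxygen. The reactant is an amide with silicon on its nitrogen: N1 has three bonded partners, namely C2, a methyl carbon and Si4, and O8 is a terminal carbonyl oxygen, bonded to C2 alone. The product is a silyl imidate, in which O8 bridges C2 and Si4, and N1 has two bonded partners, C2 and the methyl carbon. Si4-O8 is the new bond on the product side, and Si4-N1 is gone. N1-C2 rises to a double bond, and C2-O8 drops to a single bond. The atoms N1, C2 and O8 form the three-atom chain across which Si4 passes. Beyond its bond to the nitrogen or the oxygen, Si4 carries three methyl groups. C2 bears no hydrogen; its remaining partner is the methylene carbon of the methoxymethyl group, and that carbon links C2 to an ether oxygen capped by a methyl group. A reaction energy is the difference between the reactant and the product, each at its lowest located minimum; all energies are electronic energies in the gas phase; the geometries come from B3LYP-D3(BJ)/def2-SVP and stay the same at both levels. At B3LYP/def2-SVP this step's reaction energy is 2.3 kcal/mol; at B3LYP-D3(BJ)/def2-SVP it is 4.3 kcal/mol: a shift of +2.0 kcal/mol. Within the class, over 198 counted steps, the shift has its median at +1.9 kcal/mol; +1.0 kcal/mol to +3.6 kcal/mol holds eight of ten; this step is among those counted and lies inside that span. With a further step of this class in hand, the reaction energy at B3LYP-D3(BJ)/def2-SVP is estimated as the one at B3LYP/def2-SVP plus 1.9 kcal/mol; the margin is 1.7 kcal/mol, as far as that span reaches from the median; the margin tells how well the one level can stand in for the other in this class, not how accurate either is. This step by the rule: 2.3 kcal/mol plus 1.9 kcal/mol comes to 4.2 kcal/mol; the calculation at B3LYP-D3(BJ)/def2-SVP has 4.3 kcal/mol, a gap of 0.1 kcal/mol, inside the margin.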